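What barrier does the step `CC(C)(C)[C:8]1=[C:3](C#N)[C@@H:2]2O[C@H:6]1[CH:1]=[CH:5]2>>CC(C)(C)[C:8]#[C:3]C#N.o1[cH:2][cH:5][cH:1][cH:6]1` face, and what does its transition state look like?

The forecaster's first thought on seeing the structures was that the bicycle should come apart into a flat furan ring and an alkyne. The step drawn here, read from left to right, is a retro-Diels-Alder loss of an alkyne from a 7-oxanorbornadiene to a furan.

The drawn reactant `CC(C)(C)[C:8]1=[C:3](C#N)[C@H:2]2[CH:5]=[CH:1][C@@H:6]1O2` can be read atom by atom. A six-membered carbon ring runs through C2, C3, C8, C6, C1 and C5. One oxygen bridges C2 and C6, and these two carbons are the bridgeheads. C3 carries the cyano group and C8 carries the tert-butyl group, and these two carbons share a double bond. C1 and C5 share the other double bond of the ring. Two bonds break, C2-C3 and C6-C8. The products are `CC(C)(C)[C:8]#[C:3]C#N` and `[cH:1]1[cH:5][cH:2]o[cH:6]1`. In the first of them C8-C3 becomes a triple bond, with the tert-butyl group on C8 and the cyano group on C3. In the second the oxygen stays bonded to C2 and C6 in a five-membered ring. There C2-C5 and C1-C6 rise to double bonds and C5-C1 drops to a single bond.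

The forecaster expected the gain of the furan ring and of a new triple bond to keep the barrier down. It reasoned that the step should be easier than a simple cycloreversion. The forecaster reasoned that both breaking bonds should begin as ordinary single bonds. The forecaster argued that they should not stretch evenly. It reasoned that the cyano group on C3 should polarise the emerging alkyne. The forecaster argued from the reverse cycloaddition that a diene should bond first to the end of such an alkyne that is remote from the cyano group. The tert-butyl group on C8 was thought to help stretch C6-C8 as well, but the forecaster judged that the electronic bias should weigh heavier. The forecaster concluded that C2-C3 should be the longer of the two bonds at the saddle point and that C6-C8 should be the shorter. The forecaster pictured the saddle point with both bonds well stretched. It expected the furan ring and the straight alkyne to be still unfinished there. It concluded that the transition state should be central.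

For the energies, unless something else is named, an energy here is an electronic energy at PBE0-D3(BJ)/def2-TZVP on geometries from B3LYP-D3(BJ)/def2-SVP in the gas phase, and a barrier is counted from the minimum at the reactant end of the path. For the whole step the calculation has a 13.5 kcal/mol reaction energy in electronic energy between the minima at the two ends of the path at PBE0-D3(BJ)/def2-TZVP//B3LYP-D3(BJ)/def2-SVP in the gas phase. The climb comes out as a 36.3 kcal/mol barrier in electronic energy above the minimum at the reactant end of the path at PBE0-D3(BJ)/def2-TZVP//B3LYP-D3(BJ)/def2-SVP in the gas phase. The blind forecast of 27.0 kcal/mol for the barrier in electronic energy above the minimum at the reactant end of the path at PBE0-D3(BJ)/def2-TZVP//B3LYP-D3(BJ)/def2-SVP in the gas phase was 9.3 kcal/mol too low.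

Next come the two bonds that break, which start at a C2-C3 distance of 1.57 Å at the reactant end of the path and a C6-C8 distance of 1.56 Å. The optimised structure of the saddle point has a C2-C3 distance of 2.30 Å at the transition state. The forecast of 2.25 Å for C2-C3 was 0.05 Å too short, which counts as a hit. For the bond to C8 the same structure has a C6-C8 distance of 2.03 Å. The forecast of 2.08 Å for C6-C8 was 0.05 Å too long, which counts as a hit.

How far have the bonds come? For that question, the charges are IAO charges and the bond orders are of Wiberg's kind, in the IAO basis, at B3LYP-D3(BJ)/def2-SVP. The two breaking bonds compare directly: the bond order of C2-C3 at the transition state, 0.30, is smaller than that of C6-C8, 0.46. Around the furan ring in the making, the saddle point shows a bond order of 1.33 for C2-C5 at the transition state, a bond order of 1.27 for C1-C6 and a bond order of 1.54 for C5-C1. The alkyne unit has a bond order of 2.21 for C8-C3. C2-C3 stands at 68% of its change in bond order, and C6-C8 stands at 52% of its change in bond order. On average the two breaking bonds stand at 60% of their change in bond order. Along the path the bonds change in one stage. The blind forecast that the transition state would be central does not hold: the saddle point is late.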